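How high is the barrier of this step, and where do the two moving hydrogens sit at the saddle point?

Let us begin with what the forecaster could see, and what it could not. It could see the structures, the bonds that change, the level and the medium. It could see no number of the calculation. Here is the reaction as drawn: `N12C[C@@H](C(=O)N1C(=C(C2)S(=O)(=O)C)[C@@]([NH+:10]1CCCC1)(OC)[O-:8])NC(/C(c1nc(sc1)N)=N\OC)=O.[nH:9]1[c:1](cccc1)=[O:3]>>O=S(C)(=O)C1=C(N2N(C1)C[C@H](NC(=O)/C(c1csc(n1)N)=N\OC)C2=O)[C@]([N:10]1CCCC1)([OH:8])OC.c1cc[c:1]([OH:3])[n:9]c1`

The drawing shows a proton relay by way of 2-pyridone that turns a zwitterionic tetrahedral adduct into the neutral form.

Read the drawing with care. In the substrate, N10 carries H10 and a positive charge, and O8 carries a negative charge on the carbon next to N10. The pyridone carries H9 on N9, and O3 stands on C1. Between the two sides, O8-H9 and H10-O3 form, while N10-H10 and N9-H9 break. O3-C1, drawn double in the pyridone, falls to a single bond.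

The forecaster reasoned that the charge-separated reactant would be poorly stabilized in the gas phase. Neutralizing both charges should then be strongly downhill. The cost of forming the hydroxy tautomer should not change that. The forecaster concluded that this driving force should keep the barrier down. For H9, the forecaster assumed a short contact from N9 to O8, which should stretch N9-H9 in the reactant. The forecaster also expected O8 to be a far stronger base than the site at N9, so H9 should sit near the centre between them, a little closer to N9.

Now we can turn to the calculation. The coordinates and energies are those of a neural network potential, OrbMol v2. The scale is gas-phase electronic energy, from the minimum at the start of the path; at the start of the path the molecules lie together as one complex.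

How high is the step, then? The climb comes out as a 5.7 kcal/mol barrier. The blind forecast of 3.0 kcal/mol for the barrier lay 2.7 kcal/mol too low. The step as a whole has a -1.1 kcal/mol reaction energy from the first minimum to the last, where the products remain together as one complex. At this level and between these two minima, the step is less downhill than the forecaster expected. The start is one located arrangement of the partners, in one conformer, which need not be the lowest.

Next come the bonds at the saddle point. GFN2-xTB supplied the Wiberg bond orders. For the hydrogen H10, this gives N10-H10 with a bond order of 0.64 at the saddle point and H10-O3 with a bond order of 0.24. For H9, the values are N9-H9 with a bond order of 0.37 and O8-H9 with a bond order of 0.49. The carbon-oxygen bond of the pyridone appears as O3-C1 with a bond order of 1.36.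

Lengths give the same picture in ångström. The reactant has N10-H10 at 1.04 Å at the reactant end. The saddle point has N10-H10 of length 1.12 Å at the transition state and an H10-O3 distance of 1.42 Å at the saddle. The product has H10-O3 measuring 1.00 Å at the path's end.

That leaves H9. In the reactant, the computation finds N9-H9 at 1.04 Å at the start of the path. The computed saddle point shows N9-H9 at 1.34 Å at the saddle. The guess of 1.22 Å for N9-H9 came out 0.12 Å too short. On the oxygen side, the product has O8-H9 of length 1.00 Å at the product end. The saddle point has an O8-H9 separation of 1.15 Å in the transition state. The guess of 1.29 Å for O8-H9 lay 0.14 Å too long. The potential stands in for ωB97M-V in def2-TZVPD. A correction fitted to DFT on steps of this kind lowered the energy of the saddle point by three tenths of a kcal/mol. Zero-point energy is not part of the electronic energies, and a hydrogen moves in this step.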